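Look at where the fluorines sit in this step: `F[C@H:7]([CH:1]=[CH2:8])[CH2:9][C:4](F)=[CH2:6]>>F/[CH:7]=[CH:1]\[CH2:8][CH2:6][C:4](F)=[CH2:9]`. One fluorine stands on C7, an end of the bond C7-C9 that breaks. The other stands on C4, the middle carbon of the second allyl unit, bonded to both C9 and C6. What must change? C8-C6 forms and C7-C9 breaks. C1-C7 rises to a double bond, and so does C9-C4, while C8-C1 and C4-C6 each drop to a single bond. As drawn, from left to right, this step is a Cope rearrangement. In the calculation, the six reacting atoms at the saddle point form a ring shaped like a boat.

How high should the climb be? What would you say from the structures alone? The forecaster reasoned that the fluorine on C7 would weaken the breaking bond and would stabilise the partial radical or cation character at that carbon. It reasoned that this should lower the barrier relative to the unsubstituted parent. The forecaster judged the fluorine on C4 a spectator.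

And the end of the step? A disubstituted alkene in place of a monosubstituted one should stabilise the product. The forecaster argued that moving the fluorine onto a double-bond carbon would destabilise it, and that the new cis arrangement would count as well. The forecaster concluded that these effects would largely offset and that the step would still release energy.

Now you need a convention for the count: unless the sentence names something else, read every energy as electronic energy at ωB97M-V/def2-TZVP on geometries from B3LYP-D3(BJ)/def2-SVP in the gas phase and every barrier as measured from the reactant at its lowest located minimum. For this saddle point the calculation arrives at a barrier that comes to 45.9 kcal/mol in electronic energy above the reactant at its lowest located minimum at ωB97M-V/def2-TZVP//B3LYP-D3(BJ)/def2-SVP in the gas phase. The blind forecast of 41.0 kcal/mol for the barrier in electronic energy above the reactant at its lowest located minimum at ωB97M-V/def2-TZVP//B3LYP-D3(BJ)/def2-SVP in the gas phase came out 4.9 kcal/mol too low.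

From where do you count? The minimum at the reactant end of the path is a starting point of its own. From there you read a barrier that comes to 45.1 kcal/mol in electronic energy above the minimum at the reactant end of the path at ωB97M-V/def2-TZVP//B3LYP-D3(BJ)/def2-SVP in the gas phase.

Next comes the level of theory. Level after level on the same structures (the saddle point and the minima on both sides, from B3LYP-D3(BJ)/def2-SVP), the barrier in electronic energy above the reactant at its lowest located minimum in the gas phase reads 39.6 kcal/mol at B3LYP-D3(BJ)/def2-SVP, 43.7 kcal/mol at M06-2X/6-311+G(d,p), 40.8 kcal/mol at PBE0-D3(BJ)/def2-TZVP, 46.0 kcal/mol at ωB97X-D/def2-TZVP and 45.9 kcal/mol at ωB97M-V/def2-TZVP. How far does each level sit from the one that made the geometry? With B3LYP-D3(BJ)/def2-SVP as the reference, M06-2X/6-311+G(d,p)//B3LYP-D3(BJ)/def2-SVP gives a barrier, counted from the reactant at its lowest located minimum, that is 4.1 kcal/mol higher, in electronic energy in the gas phase. Likewise, with B3LYP-D3(BJ)/def2-SVP as the reference, PBE0-D3(BJ)/def2-TZVP//B3LYP-D3(BJ)/def2-SVP gives a barrier, counted from the reactant at its lowest located minimum, that is 1.2 kcal/mol higher, in electronic energy in the gas phase. And with B3LYP-D3(BJ)/def2-SVP as the reference, ωB97X-D/def2-TZVP//B3LYP-D3(BJ)/def2-SVP gives a barrier, counted from the reactant at its lowest located minimum, that is 6.4 kcal/mol higher, in electronic energy in the gas phase.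

Where does the step lead? The path has a 0.8 kcal/mol reaction energy in electronic energy between the minima at the two ends of the path at ωB97M-V/def2-TZVP//B3LYP-D3(BJ)/def2-SVP in the gas phase. The path also shows a -0.6 kcal/mol reaction energy in electronic energy between the minima at the two ends of the path at B3LYP-D3(BJ)/def2-SVP in the gas phase. The step has a 0.4 kcal/mol reaction energy in electronic energy between the reactant and the product, each at its lowest located minimum at ωB97M-V/def2-TZVP//B3LYP-D3(BJ)/def2-SVP in the gas phase. The blind forecast of -3.0 kcal/mol for the reaction energy in electronic energy between the reactant and the product, each at its lowest located minimum at ωB97M-V/def2-TZVP//B3LYP-D3(BJ)/def2-SVP in the gas phase came out 3.4 kcal/mol too low.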